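`Brc1ccc(-[c:3]2[n:2][n:5][n:8](-c3ccccc3)[n:6]2)cc1`

A para-bromophenyl group sits on C3 and a plain phenyl group sits on N8 in the reaction as drawn: `Brc1ccc(-[c:3]2[n:2][n:5][n:8](-c3ccccc3)[n:6]2)cc1>>Brc1ccc([C:3]#[N+:6][N-:8]c2ccccc2)cc1.[N:2]#[N:5]`. The step drawn here, read from left to right, is a loss of dinitrogen from a 2,5-disubstituted tetrazole to a nitrile imine.

What does the reactant look like around those two groups? It is `Brc1ccc(-[c:3]2[n:2][n:5][n:8](-c3ccccc3)[n:6]2)cc1`, and its central ring has five atoms, one carbon and four nitrogens. Going round that ring from C3, the atoms run N2, N5, N8, N6 and back to C3. C3 is the only ring carbon and carries the para-bromophenyl group through a carbon-carbon bond. N8 carries the phenyl group through a carbon-nitrogen bond. N2, N5 and N6 carry no substituent at all. N6 stands between the two substituted ring atoms, C3 and N8, and the unsubstituted pair N2 and N5 fills the other side of the ring.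

Which bonds of the ring are cut? Two bonds break: C3-N2 breaks, and N8-N5 breaks. Each of these joins a substituted ring atom to the unsubstituted pair, and with both gone that pair stands free of the rest of the molecule.

What is new on each side of the arrow? N2 and N5 leave as `N#N`, the two atoms now joined by a triple bond. The other product is `Brc1ccc([C:3]#[N+:6][N-:8]c2ccccc2)cc1`, an open chain of C3, N6 and N8 with no tetrazole ring left. In it, C3 keeps the para-bromophenyl group and has a triple bond to N6, which bears a formal plus charge. N8 keeps the phenyl group and bears a formal minus charge.

Geometries from B3LYP-D3(BJ)/def2-SVP; on them electronic energies in the gas phase, barriers from the reactant at its lowest located minimum. From B3LYP/def2-SVP to B3LYP-D3(BJ)/def2-SVP this step's barrier goes from 39.0 kcal/mol to 39.0 kcal/mol: by 0.0 kcal/mol. Eight of ten of the 171 steps of its class computed alike show a move between -0.6 kcal/mol and +0.2 kcal/mol, with a median of -0.1 kcal/mol: this step lies inside that span. A small median move, -0.1 kcal/mol: what counts on a next step of this class computed alike is the allowance, 0.5 kcal/mol around the barrier at B3LYP/def2-SVP with the median added: it held in eight of ten or more of these steps. For this step the sum is 38.9 kcal/mol and the barrier at B3LYP-D3(BJ)/def2-SVP 39.0 kcal/mol: 0.1 kcal/mol apart, within the allowance; with nothing added the two barriers lie 0.0 kcal/mol apart; this step is itself among the 171 steps counted.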